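Let us begin with the groups on the reacting atoms in `C[N:8]=[N+:4]=[N-:7].C[C:9](C1CC1)=[CH2:1]>>C[N:8]1[N:4]=[N:7][CH2:1][C@@:9]1(C)C1CC1`. In the azide, N8 carries a methyl group, N4 is the central nitrogen and N7 is the bare terminal nitrogen. In the alkene, C9 carries a methyl group and a cyclopropyl group, while C1 is a plain methylene end. On the right-hand side, N8-C9 and N7-C1 are the two new bonds, and a ring of five atoms closes. The step drawn here, read from left to right, is a 1,3-dipolar cycloaddition of an azide to an alkene.

What can we draw from this with no computer at hand? The forecaster reasoned that the two groups on C9 would burden the approach of N8. It expected that burden to push the barrier up. The forecaster argued that two new sigma bonds should pay for the carbon-carbon and nitrogen-nitrogen pi bonds given up. It expected the new ring and the substituted C9 to trim that gain.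

Now we fix our convention for the board: unless the sentence names something else, read every energy as electronic energy at ωB97M-V/def2-TZVP on geometries from B3LYP-D3(BJ)/def2-SVP in the gas phase and every barrier as measured from the separated molecules. On that footing, the climb to the saddle point comes out as a barrier of 19.9 kcal/mol at ωB97M-V/def2-TZVP//B3LYP-D3(BJ)/def2-SVP in the gas phase, in electronic energy, above the separated molecules. The blind forecast of 23.0 kcal/mol for the barrier in electronic energy above the separated molecules at ωB97M-V/def2-TZVP//B3LYP-D3(BJ)/def2-SVP in the gas phase turned out 3.1 kcal/mol too high.

That is one number for one saddle point, so let us walk through the kinds of energy. Our first stop is a barrier of 21.0 kcal/mol at ωB97M-V/def2-TZVP//B3LYP-D3(BJ)/def2-SVP in the gas phase, in electronic energy with zero-point energy, above the separated molecules. Next on the board we write a barrier of 20.3 kcal/mol at ωB97M-V/def2-TZVP//B3LYP-D3(BJ)/def2-SVP in the gas phase, in enthalpy, above the separated molecules. The free energy of activation is the difference in Gibbs free energy between the saddle point and the separated molecules in their chosen standard state. Here the calculation has a barrier of 33.7 kcal/mol at ωB97M-V/def2-TZVP//B3LYP-D3(BJ)/def2-SVP in the gas phase, in free energy (harmonic, 1 atm), above the separated molecules. A different treatment of the low modes brings us to a barrier of 34.0 kcal/mol at ωB97M-V/def2-TZVP//B3LYP-D3(BJ)/def2-SVP in the gas phase, in free energy (low modes after Grimme, 1 atm), above the separated molecules. A change of standard state gives a barrier of 31.8 kcal/mol at ωB97M-V/def2-TZVP//B3LYP-D3(BJ)/def2-SVP in the gas phase, in free energy (harmonic, 1 M), above the separated molecules. Both choices at once leave us with a barrier of 32.1 kcal/mol at ωB97M-V/def2-TZVP//B3LYP-D3(BJ)/def2-SVP in the gas phase, in free energy (low modes after Grimme, 1 M), above the separated molecules.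

Now we keep the structures and change the method. Level after level on the same structures (the saddle point and the minima on both sides, from B3LYP-D3(BJ)/def2-SVP), the barrier in electronic energy above the separated molecules in the gas phase reads 13.7 kcal/mol at B3LYP-D3(BJ)/def2-SVP, 17.0 kcal/mol at M06-2X/6-31G(d), 17.3 kcal/mol at PBE0-D3(BJ)/def2-TZVP, 18.9 kcal/mol at ωB97X-D/6-311+G(d,p) and 19.9 kcal/mol at ωB97M-V/def2-TZVP. Taking these one at a time, in electronic energy in the gas phase, the change from B3LYP-D3(BJ)/def2-SVP to M06-2X/6-31G(d)//B3LYP-D3(BJ)/def2-SVP raises the barrier, counted from the separated molecules, by 3.3 kcal/mol. Next, in electronic energy in the gas phase, the change from B3LYP-D3(BJ)/def2-SVP to PBE0-D3(BJ)/def2-TZVP//B3LYP-D3(BJ)/def2-SVP raises the barrier, counted from the separated molecules, by 3.6 kcal/mol. Then, in electronic energy in the gas phase, the change from B3LYP-D3(BJ)/def2-SVP to ωB97X-D/6-311+G(d,p)//B3LYP-D3(BJ)/def2-SVP raises the barrier, counted from the separated molecules, by 5.2 kcal/mol.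

Last, we bring in the continuum media, one at a time. To begin, going from the gas phase to a conductor-like polarizable continuum model of acetonitrile at B3LYP-D3(BJ)/def2-SVP, in electronic energy, raises the barrier, counted from the separated molecules, by 1.2 kcal/mol. Staying with that solvent, going from the gas phase to the SMD (solvation model based on density) continuum model of acetonitrile at B3LYP-D3(BJ)/def2-SVP, in electronic energy, moves the barrier, counted from the separated molecules, by 0.0 kcal/mol: the two values count as about the same. Turning to the other solvent, going from the gas phase to a conductor-like polarizable continuum model of toluene at B3LYP-D3(BJ)/def2-SVP, in electronic energy, moves the barrier, counted from the separated molecules, by 0.7 kcal/mol: the two values count as about the same. Its second model tells us that going from the gas phase to the SMD (solvation model based on density) continuum model of toluene at B3LYP-D3(BJ)/def2-SVP, in electronic energy, moves the barrier, counted from the separated molecules, by 0.5 kcal/mol: the two values count as about the same.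

Where does the step lead us? The path closes with a -27.8 kcal/mol reaction energy at ωB97M-V/def2-TZVP//B3LYP-D3(BJ)/def2-SVP in the gas phase, in electronic energy, between the minima at the two ends of the path. The geometry's own level has a -23.2 kcal/mol reaction energy at B3LYP-D3(BJ)/def2-SVP in the gas phase, in electronic energy, between the minima at the two ends of the path. The two sides show a -31.2 kcal/mol reaction energy at ωB97M-V/def2-TZVP//B3LYP-D3(BJ)/def2-SVP in the gas phase, in electronic energy, between the separate, relaxed molecules of the two sides. The blind forecast of -26.0 kcal/mol for the reaction energy in electronic energy between the separate, relaxed molecules of the two sides at ωB97M-V/def2-TZVP//B3LYP-D3(BJ)/def2-SVP in the gas phase turned out 5.2 kcal/mol too high.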